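On the reacting atoms of `C[C:3](C)=[N:9][NH:1][CH3:6]>>C[C:3](C)=[N+:9]([NH-:1])[CH3:6]`, N1 carries a methyl group, C6, and one hydrogen, while its neighbour N9 carries no hydrogen and stands in a double bond to C3, which bears two methyl groups of its own. A class here gathers steps in which the same bonds change; in this step a carbon-nitrogen bond forms and a carbon-nitrogen bond breaks; its fellow members are steps that start from one molecule, from two public data sets, recomputed here. Membership goes by the changing bonds and by which of them share an atom, not by what else the molecule bears; the largest member has 9 non-hydrogen atoms.

The reactant is an uncharged open-chain hydrazone, the methylhydrazone of acetone, with no ring anywhere in it. Its heavy atoms run as a chain from C6 through N1 and N9 to C3, where the chain forks into the two methyl groups. C6 has three hydrogens and a single bond to N1, and that is its one link to the rest of the molecule. The two nitrogens are direct neighbours, so the carbon that leaves one arrives on the other. One bond breaks and one forms, both at C6: C6-N1 breaks and C6-N9 forms. The product has the new C6-N9 bond, so N9 now bears C6, N1 and its double bond to C3 with a formal positive charge, and N1 bears N9 and one hydrogen with a formal negative charge.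

In this class one molecule passes through the saddle point; level, geometries and harmonic frequencies: B3LYP-D3(BJ)/def2-SVP, gas phase; both barriers count from the minimum at the reactant end of the path. A barrier with zero-point energy is the electronic barrier plus the change in the energy that vibrations retain at absolute zero. A correction of -2.5 kcal/mol leads from this step's barrier of 87.7 kcal/mol in electronic energy to 85.2 kcal/mol with zero-point energy. Over 49 counted steps of the class: a median correction of -2.2 kcal/mol, -3.1 kcal/mol to -1.4 kcal/mol for four in five; this step's correction lies inside that range. On a further step of the class take 2.2 kcal/mol off the electronic barrier and keep a margin of 0.9 kcal/mol: that held in at least four of five counted steps. What the median correction gives here, 85.5 kcal/mol, misses the computed 85.2 kcal/mol by 0.3 kcal/mol: inside the margin.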